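Let us put the whole step on the board and look at it before we say anything about energy: `C/[CH:2]=[CH:7]/[CH:4]=[CH2:6].CC[C:8]#[C:3]C(=O)OC>>CC[C:8]1=[C:3](C(=O)OC)[C@@H:2](C)[CH:7]=[CH:4][CH2:6]1`. We start with what sits on the reacting atoms. In `[CH2:6]=[CH:4]/[CH:7]=[CH:2]/C`, C2 carries a methyl group, while C6 is a plain methylene end, and C7 and C4 lie between them. In `CC[C:8]#[C:3]C(=O)OC`, C3 carries the ester group and C8 carries the ethyl group, with the triple bond C8-C3 between them. So the drawing pairs the methyl-bearing carbon with the ester-bearing carbon, and the methylene end with the ethyl-bearing carbon. Two bonds form: C2-C3 and C6-C8. C7-C2 and C6-C4 drop to single bonds, C8-C3 drops to a double bond, and C4-C7 rises to a double bond. The product `CCC1=C(C(=O)OC)[C@@H](C)C=CC1` has a ring of six carbons.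

What could we say from this drawing alone? The forecaster reasoned that the ester group on C3 would pull electron density from the triple bond and that the methyl group would make the diene a donor. It expected this pairing of partners to be favorable. The forecaster expected a small cost from the ethyl group on C8 and from the conformation needed by the diene. The forecaster thought that bending the alkyne carbons out of linearity would add to the barrier. For the whole step the forecaster reasoned that turning a triple bond and a double bond into two single bonds and a double bond should release energy. It expected the methyl and ethyl groups to trim that release slightly.

The step drawn here, read from left to right, is a Diels-Alder reaction with an alkyne as the dienophile.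

Turning an acyl group about its bond to the alkyne carbon can give more than one saddle point, and only one of them is given here, so its barrier is not shown to be the lowest; in a check of twelve reactions of ester and ketone alkynes (b3lyp-d3bj with def2-svp, three starts each, one group turned) two or three were found, the next about as high as the lowest on ten.

Before we write any energy down, we agree on one convention: unless the sentence names something else, read every energy as electronic energy at ωB97M-V/def2-TZVP on geometries from B3LYP-D3(BJ)/def2-SVP in the gas phase and every barrier as measured from the separated molecules. The saddle point then stands at a barrier of 19.6 kcal/mol in electronic energy above the separated molecules at ωB97M-V/def2-TZVP//B3LYP-D3(BJ)/def2-SVP in the gas phase. The blind forecast of 23.0 kcal/mol for the barrier in electronic energy above the separated molecules at ωB97M-V/def2-TZVP//B3LYP-D3(BJ)/def2-SVP in the gas phase lies 3.4 kcal/mol over the calculated value.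

That is one number for the barrier, and we can now walk through the others for the same saddle point. Zero-point energy comes in at once, and the calculation places the climb at a barrier of 21.1 kcal/mol in electronic energy with zero-point energy above the separated molecules at ωB97M-V/def2-TZVP//B3LYP-D3(BJ)/def2-SVP in the gas phase. Enthalpy comes next, with a barrier of 20.3 kcal/mol in enthalpy above the separated molecules at ωB97M-V/def2-TZVP//B3LYP-D3(BJ)/def2-SVP in the gas phase. Then we write free energy beside it, as a barrier of 35.6 kcal/mol in free energy (harmonic, 1 atm) above the separated molecules at ωB97M-V/def2-TZVP//B3LYP-D3(BJ)/def2-SVP in the gas phase.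

The treatment of low modes after Grimme places each vibration's entropy between that of a harmonic oscillator and that of a free rotor, closer to the rotor the softer the vibration, while zero-point energy and enthalpy stay harmonic. With that treatment the board shows a barrier of 35.5 kcal/mol in free energy (low modes after Grimme, 1 atm) above the separated molecules at ωB97M-V/def2-TZVP//B3LYP-D3(BJ)/def2-SVP in the gas phase. Now we change the standard state, and the harmonic treatment gives a barrier of 33.7 kcal/mol in free energy (harmonic, 1 M) above the separated molecules at ωB97M-V/def2-TZVP//B3LYP-D3(BJ)/def2-SVP in the gas phase. The low-mode treatment gives a barrier of 33.6 kcal/mol in free energy (low modes after Grimme, 1 M) above the separated molecules at ωB97M-V/def2-TZVP//B3LYP-D3(BJ)/def2-SVP in the gas phase.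

Now we keep the geometries and change the method. On the geometries optimised at B3LYP-D3(BJ)/def2-SVP, the saddle point's and those of the minima on both sides, the barrier in electronic energy above the separated molecules in the gas phase comes to 13.4 kcal/mol at B3LYP-D3(BJ)/def2-SVP, 23.6 kcal/mol at B3LYP/6-31G(d), 17.9 kcal/mol at M06-2X/6-311+G(d,p) and 19.6 kcal/mol at ωB97M-V/def2-TZVP. Counted against the geometry's own level, from B3LYP-D3(BJ)/def2-SVP to B3LYP/6-31G(d)//B3LYP-D3(BJ)/def2-SVP the barrier, counted from the separated molecules, rises by 10.2 kcal/mol; both barriers are in electronic energy in the gas phase. In the same way, from B3LYP-D3(BJ)/def2-SVP to M06-2X/6-311+G(d,p)//B3LYP-D3(BJ)/def2-SVP the barrier, counted from the separated molecules, rises by 4.5 kcal/mol; both barriers are in electronic energy in the gas phase.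

That leaves the far side of the saddle point, where the ring stands closed. The calculation finds a reaction energy of -59.1 kcal/mol in electronic energy between the minima at the two ends of the path at ωB97M-V/def2-TZVP//B3LYP-D3(BJ)/def2-SVP in the gas phase. The geometries themselves carry a reaction energy of -59.3 kcal/mol in electronic energy between the minima at the two ends of the path at B3LYP-D3(BJ)/def2-SVP in the gas phase. The two sides come to a reaction energy of -62.5 kcal/mol in electronic energy between the separate, relaxed molecules of the two sides at ωB97M-V/def2-TZVP//B3LYP-D3(BJ)/def2-SVP in the gas phase. On the energy of the whole step, the blind forecast of -50.0 kcal/mol for the reaction energy in electronic energy between the separate, relaxed molecules of the two sides at ωB97M-V/def2-TZVP//B3LYP-D3(BJ)/def2-SVP in the gas phase lies 12.5 kcal/mol over the calculated value.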